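Which number do I quote as "the barrier" for this ring giving off dihydrogen?

Begin with the drawing of `Cl[C:7]1=[CH:1][CH2:5]O[CH2:3]1`. Its ring has five atoms: C7, C1, C5, the oxygen and C3. Chlorine sits on C7, and C7 carries a double bond to C1. C5 and C3 are the two ring carbons next to the oxygen. Each of them has two hydrogens, and one of each pair leaves: H5 from C5 and H3 from C3. On the right of the arrow stand `Cl[c:7]1[cH:1][cH:5]o[cH:3]1` and `[H][H]`. So H5-C5 breaks, C3-H3 breaks and H5-H3 forms, while C5-C1 rises to a double bond, C7-C3 rises to a double bond and C1-C7 drops to a single bond.

The step drawn here, read from left to right, is a loss of dihydrogen from a five-membered ring (a 1,4-elimination across the ring).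

A barrier is the height of the saddle point on the way between these two sides, and a height needs a bottom to count from and a way of getting the energies. That leaves two questions for you. From where is the height counted? And how far does the number move when the way of getting the energies changes?

What follows is electronic energy at ωB97M-V/def2-TZVP on geometries from B3LYP-D3(BJ)/def2-SVP in the gas phase wherever nothing else is named, with each barrier counted from the reactant at its lowest located minimum. For the climb to the saddle point, the calculation finds a barrier in electronic energy above the reactant at its lowest located minimum at ωB97M-V/def2-TZVP//B3LYP-D3(BJ)/def2-SVP in the gas phase that comes to 55.5 kcal/mol.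

Now the starting point. One molecule stands on the left of the arrow, and it enters the count at its lowest located minimum. The path offers a second starting point, and from that one the calculation has a barrier in electronic energy above the minimum at the reactant end of the path at ωB97M-V/def2-TZVP//B3LYP-D3(BJ)/def2-SVP in the gas phase that comes to 55.5 kcal/mol.

Next comes the other question, the way of getting the energies. With the saddle point and the minima on both sides kept as optimised at B3LYP-D3(BJ)/def2-SVP, the barrier in electronic energy above the reactant at its lowest located minimum in the gas phase comes to 52.6 kcal/mol at B3LYP-D3(BJ)/def2-SVP, 54.3 kcal/mol at B3LYP-D3(BJ)/def2-TZVP, 57.8 kcal/mol at M06-2X/6-31G(d), 56.9 kcal/mol at ωB97X-D/def2-TZVP and 55.5 kcal/mol at ωB97M-V/def2-TZVP.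

Each of those values can also be read as a shift against the level that produced the geometries. Staying with one functional, going from B3LYP-D3(BJ)/def2-SVP to B3LYP-D3(BJ)/def2-TZVP//B3LYP-D3(BJ)/def2-SVP, in electronic energy in the gas phase, raises the barrier, counted from the reactant at its lowest located minimum, by 1.7 kcal/mol. For the other levels in turn, going from B3LYP-D3(BJ)/def2-SVP to M06-2X/6-31G(d)//B3LYP-D3(BJ)/def2-SVP, in electronic energy in the gas phase, raises the barrier, counted from the reactant at its lowest located minimum, by 5.2 kcal/mol. Likewise, going from B3LYP-D3(BJ)/def2-SVP to ωB97X-D/def2-TZVP//B3LYP-D3(BJ)/def2-SVP, in electronic energy in the gas phase, raises the barrier, counted from the reactant at its lowest located minimum, by 4.3 kcal/mol.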